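Bonds to make and break, read off the drawing: `Br[c:1]1[cH:6][cH:5]o[cH:7]1.c1coc([C:4](c2ccco2)=[S:3])c1>>Br[C:1]1=[CH:6][C@H:5]2O[C@@H:7]1[S:3][C:4]2(c1ccco1)c1ccco1`. As drawn, from left to right, this step is a hetero-Diels-Alder reaction of a diene with a thiocarbonyl compound.

Two bonds form: C5-C4 and C7-S3. Nothing is cleaved outright on the drawing. C4-S3 drops to a single bond. In the furan ring, C5-C6 and C1-C7 each drop to a single bond, and C6-C1 rises to a double bond.

The left side holds two separate molecules. One is a furan with bromine on C1; its diene runs C7, C1, C6, C5, and the ring oxygen joins the two ends, C5 and C7. The other is the thiocarbonyl compound, with C4 double-bonded to S3 and two furyl rings on C4, each attached through the ring carbon next to its oxygen.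

The right side holds one bicyclic molecule: a six-membered ring containing the sulfur, spanned by the former furan oxygen as a one-atom bridge. The new link between C5 and C7 runs through C4 and S3, and the other link is the two-carbon unit with its double bond.

Now the reacting atoms. C5 and C7 each carry one hydrogen, and each is drawn as a stereocentre in the product. Bromine sits on C1, which is bonded to C7, so the two diene ends differ: C7 lies one bond from the bromine-bearing carbon and C5 lies two bonds from it. C4 carries no hydrogen.

Energies, geometries and harmonic frequencies alike come from B3LYP-D3(BJ)/def2-SVP, gas phase; both reaction energies are taken between the separate, relaxed molecules of the two sides, the reactant side's energy being taken off the product side's; the class is one in which two molecules become one; each species counts as an ideal gas at 1 atm, 298.15 K; what is called the entropy term is minus the temperature times the change of entropy: plus where entropy is lost, minus where it is gained. This step has an electronic reaction energy of -0.5 kcal/mol; in free energy it stands at 15.5 kcal/mol: a correction of +16.0 kcal/mol. By itself the entropy term is +14.4 kcal/mol: of two molecules' translation and rotation only one molecule's is left in the product; beside the entropy term stands +1.6 kcal/mol of zero-point energy and thermal enthalpy. Class aside, over 30,148 computed steps in which two molecules become one, none larger than 28 non-hydrogen atoms, the corrections centre on a median of +18.1 kcal/mol, with four in five between +16.0 kcal/mol and +19.8 kcal/mol; so the rule by the count of molecules reads, for a step of no known class: its electronic reaction energy plus 18.1 kcal/mol, with 2.1 kcal/mol as the margin. That margin comes from the classes counted, most of them cycloadditions, and does not hold for every class: many steps that join two molecules add only about 15 kcal/mol. Narrowed to this class (160 counted steps) the median correction is +17.9 kcal/mol and four in five fall between +16.9 kcal/mol and +18.9 kcal/mol; this step lies under that range. To estimate the reaction energy in free energy of a further step of this class, add 17.9 kcal/mol to its electronic reaction energy and allow a margin of 1.0 kcal/mol, that range's farthest reach from its median, which covers at least four in five of the counted steps; such a margin covers the correction alone and says nothing of how accurate either reaction energy is. The rule by the count of molecules, worked on this step, gives 17.6 kcal/mol where the calculation has 15.5 kcal/mol: 2.1 kcal/mol apart, inside that rule's margin of 2.1 kcal/mol. The class's rule, worked likewise: -0.5 kcal/mol plus 17.9 kcal/mol gives 17.4 kcal/mol, and that lies 1.9 kcal/mol from the computed 15.5 kcal/mol, outside the class's margin of 1.0 kcal/mol; here the class's rule comes nearer. With the geometries unchanged, a better level, ωB97M-V/def2-TZVP, gives this step an electronic reaction energy of -9.1 kcal/mol.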